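Notes to self on the ylide plus nitroalkene ring closure, `C/[N+:9]([CH2-:4])=[CH:8]\C#N.C/[CH:2]=[CH:7]/[N+](=O)[O-]>>C[N:9]1[CH2:4][C@H:7]([N+](=O)[O-])[C@@H:2](C)[C@H:8]1C#N`. Reading the drawn structures: in `C/[N+:9]([CH2-:4])=[CH:8]\C#N` the carbons C4 and C8 flank the positively charged N9, which also carries a methyl group. C4 is a bare methylene end with the formal negative charge, and C8 bears the cyano group. In `C/[CH:2]=[CH:7]/[N+](=O)[O-]` the double bond runs between C2 and C7; C2 carries the methyl group and C7 the nitro group. Two bonds form, C8-C2 and C4-C7, and they close the five-membered ring of `C[C@H]1[C@@H](C#N)N(C)C[C@@H]1[N+](=O)[O-]`. The transition state is the exo one.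

The forecaster reasoned that the ylide and the nitroalkene are strongly matched electronically. It reasoned that this pairing should give a small electronic barrier, with no solvent around that could stabilize the reactants preferentially. For the reaction energy the forecaster argued that two pi bonds would turn into two sigma bonds in an unstrained ring. It thought that the lost delocalization of both partners would cost something, and it expected a strongly downhill step all the same.

Convention before any number: energies are given in electronic energy at ωB97M-V/def2-TZVP//B3LYP-D3(BJ)/def2-SVP in the gas phase, unless something else is named, and a barrier is counted from the separated molecules. For this saddle point the calculation gives a -4.7 kcal/mol barrier in electronic energy above the separated molecules at ωB97M-V/def2-TZVP//B3LYP-D3(BJ)/def2-SVP in the gas phase. The blind forecast of 5.0 kcal/mol for the barrier in electronic energy above the separated molecules at ωB97M-V/def2-TZVP//B3LYP-D3(BJ)/def2-SVP in the gas phase was 9.7 kcal/mol too high. The product side comes with a reaction energy in electronic energy between the separate, relaxed molecules of the two sides at ωB97M-V/def2-TZVP//B3LYP-D3(BJ)/def2-SVP in the gas phase that comes to -65.1 kcal/mol. On that quantity, the blind forecast of -40.0 kcal/mol for the reaction energy in electronic energy between the separate, relaxed molecules of the two sides at ωB97M-V/def2-TZVP//B3LYP-D3(BJ)/def2-SVP in the gas phase was 25.1 kcal/mol too high.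

Now the kinds of energy. Zero-point energy is the vibrational energy that a molecule keeps even in its ground vibrational state. With it included I get a -2.7 kcal/mol barrier in electronic energy with zero-point energy above the separated molecules at ωB97M-V/def2-TZVP//B3LYP-D3(BJ)/def2-SVP in the gas phase. The next kind is a -3.4 kcal/mol barrier in enthalpy above the separated molecules at ωB97M-V/def2-TZVP//B3LYP-D3(BJ)/def2-SVP in the gas phase. Then comes a 10.5 kcal/mol barrier in free energy (harmonic, 1 atm) above the separated molecules at ωB97M-V/def2-TZVP//B3LYP-D3(BJ)/def2-SVP in the gas phase. As a shift, going from electronic energy to free energy (harmonic, 1 atm) at B3LYP-D3(BJ)/def2-SVP in the gas phase raises the barrier, counted from the separated molecules, by 15.2 kcal/mol. Changing the treatment of the low modes leads to an 11.0 kcal/mol barrier in free energy (low modes after Grimme, 1 atm) above the separated molecules at ωB97M-V/def2-TZVP//B3LYP-D3(BJ)/def2-SVP in the gas phase. Changing the standard state as well leaves a 9.1 kcal/mol barrier in free energy (low modes after Grimme, 1 M) above the separated molecules at ωB97M-V/def2-TZVP//B3LYP-D3(BJ)/def2-SVP in the gas phase.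

Now the level of theory on fixed geometries: keeping the structures of the saddle point and of the minima on both sides as B3LYP-D3(BJ)/def2-SVP gave them, the barrier in electronic energy above the separated molecules in the gas phase is -8.1 kcal/mol at B3LYP-D3(BJ)/def2-SVP, -4.8 kcal/mol at M06-2X/def2-TZVP, -9.2 kcal/mol at PBE0-D3(BJ)/def2-SVP and -4.7 kcal/mol at ωB97M-V/def2-TZVP. Against the geometry's own level, going from B3LYP-D3(BJ)/def2-SVP to M06-2X/def2-TZVP//B3LYP-D3(BJ)/def2-SVP, in electronic energy in the gas phase, raises the barrier, counted from the separated molecules, by 3.3 kcal/mol. For the other functional, going from B3LYP-D3(BJ)/def2-SVP to PBE0-D3(BJ)/def2-SVP//B3LYP-D3(BJ)/def2-SVP, in electronic energy in the gas phase, lowers the barrier, counted from the separated molecules, by 1.1 kcal/mol.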